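Exam question: for the step `CCN(CC)C(=O)/C=C(\C)c1ccc(O[C@@H](C)c2ccccc2)c(OC[CH:4]=[CH2:3])[c:7]1>>CCN(CC)C(=O)/C=C(\C)c1ccc(O[C@@H](C)c2ccccc2)c2[c:7]1[CH2:3][CH:4]CO2`, which bonds change, and what does the calculation give for its transition state and its barrier?

How near does C3 stand to C7 at the top of the barrier, and how high is that barrier?

The answer begins with the drawing. The step is an attack of an aryl radical on an allyl group that closes a six-membered ring. In the reactant, C7 is the ring carbon with the open valence. One ring neighbour of C7 carries the oxygen of the allyl ether, and the other carries the side chain that ends in the diethylamide group. C3 is the methylene end of the allyl double bond, and C4 is its inner carbon. In the product, C7 is bonded to C3 and the open valence sits on C4. One bond forms, C3-C7, and no drawn bond breaks. C3-C4 turns into a single bond.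

Two questions remain on the geometry. How long is the forming bond at the transition state, and how much has the allyl double bond stretched there?

The saddle point shows a C3-C7 separation of 2.32 Å at the saddle point, with C3-C4 measuring 1.35 Å at the saddle point. For comparison, the reactant has C3-C4 measuring 1.32 Å at the path's reactant end. The product has C3-C7 of length 1.51 Å at the product end and a C3-C4 distance of 1.49 Å at the path's product end.

What remains is the energy of the step. For the energies, barriers start from the minimum on the reactant side, in gas-phase electronic energy. The source of the geometries and energies is a neural network potential, OrbMol v2. For this ring closure the computation shows a barrier of 8.1 kcal/mol. And where does the step finish? For the whole step the calculation reports a reaction energy of -35.8 kcal/mol, between the path's two minima. The path was traced from a single starting conformer. The potential mimics ωB97M-V with def2-TZVPD.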